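At the reactant end of the path, before any bond has started to change, the atoms stand as on the left of this reaction: `COc1ccccc1[C@@H](C)[CH:6]=[O+:5][BH3-:3]>>COc1ccccc1[C@@H](C)[CH2:6][O:5][BH2:3]`.

As drawn, from left to right, this step is a hydride shift from boron to carbon in the Lewis adduct of a borane and a carbonyl compound.

What is the reactant? It is a single molecule, `[BH3-:3][O+:5]=[CH:6][C@H](C)c1ccccc1OC`, in which boron and oxygen are already joined. B3 carries three hydrogens, H3 among them, and bears the formal negative charge of the drawing. O5 bears the formal positive charge, and a double bond joins it to C6.

What sits at the reacting atoms? C6 carries one hydrogen of its own, and this hydrogen stays on C6 on both sides of the drawing. The third neighbour of C6 is a carbon stereocentre, which holds a hydrogen, a methyl group and a benzene ring. That ring bears a methoxy group on the ring carbon next to the one joined to the stereocentre. B3 has hydrogens as its remaining substituents, and O5 has B3 and C6 as its two neighbours, so the only carbon substituent at the reacting atoms is the stereocentre on C6.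

Which bonds change as drawn? H3 passes from boron to carbon. The new bond H3-C6 forms, and B3-H3 breaks. In the same step C6-O5 drops to a single bond. B3-O5 is drawn as a single bond on both sides, and the drawing gives it no change.

What stands at the product end? The product is `[BH2:3][O:5][CH2:6][C@H](C)c1ccccc1OC`. C6 now holds two hydrogens, the former H3 and its own, and it links the stereocentre to O5. O5 is joined by single bonds to C6 and B3 and carries no formal charge. B3 keeps two hydrogens and is neutral as well, so the pair of formal charges in the reactant is absent from the product. The stereocentre, the methyl group, the benzene ring and the methoxy group are drawn alike on both sides.

Counted from the minimum at the reactant end of the path, the energies are electronic, at B3LYP-D3(BJ)/def2-SVP in the gas phase; how far a bond has come is measured by the share made of its change in Wiberg bond order from end to end of the path.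

The step has a barrier of 15.7 kcal/mol and a reaction energy of -35.8 kcal/mol.

The saddle point in numbers: H3-C6 2.07 Å (bond order 0.07) and B3-H3 1.25 Å (bond order 0.87).

The 238 steps of its class, computed alike, have a median of 9% for how far the two forming and breaking bonds have come at the saddle point, and eight of ten lie between 5% and 13%; here it is 7% on the mean: this step lies inside that span.

These steps split at their median reaction energy, -37.7 kcal/mol: the more downhill half has its saddle points at a median of 11%, the other half at 8%: 3 points apart, the more downhill half the further along, but step by step the tie is weak (a correlation of -0.25 between reaction energy and progress; short of -0.50): in this class the two halves do not part clearly; this step is of the less downhill half.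

Beside two other classes computed alike, from the most downhill on, each with its median reaction energy and the median of how far the bonds have come at its saddle points: this step's own class, 238 steps: -37.7 kcal/mol, 9%; 1,493 steps of the kind a 1,3-dipolar cycloaddition of a nitrile oxide to an alkene: -34.6 kcal/mol, 26%; 224 steps of the kind a retro-Diels-Alder loss of an alkyne from a 7-oxanorbornadiene to a furan: +11.2 kcal/mol, 60%.

On a next step of this step's class allow for 4 points to either side of the class's median: eight of ten or more of its steps lie within that. At ωB97M-V/def2-TZVP the median reaction energy for this step's class would be about -38 kcal/mol in place of -37.7 kcal/mol. At ωB97M-V/def2-TZVP the median reaction energy for the 1,3-dipolar cycloaddition of a nitrile oxide to an alkene would be about -45 kcal/mol in place of -34.6 kcal/mol.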